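On seeing the structures, the forecaster thought of a hydroxyl group moving across a five-membered ring. The reactant is `CC1=NNC(O)C1` and the product is `C[C@]1(O)C[CH-][NH+]=N1`; with labels the step reads `C[C:1]1=[N:9][NH:6][CH:4]([OH:2])C1>>C[C@:1]1([OH:2])C[CH-:4][NH+:6]=[N:9]1`. The oxygen O2 sits on the saturated carbon C4 at the start and on the methyl-bearing carbon C1 at the end. C4-O2 breaks and C1-O2 forms. As drawn, the product carries a negative formal charge on C4 and a positive one on N6.

What did that product mean for the energy? The forecaster reasoned that a charge-separated species without any surrounding medium should lie high above the neutral reactant. It mistook C4 for a poorly stabilised carbanion, though the product is an azomethine imine whose negative charge is delocalised onto N9, and it reasoned that the methyl group on C1 could not make up for the separation of charge.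

Where on the path should the transition state then sit? The forecaster argued that a step so costly would have its transition state displaced toward the product. It expected the new bond to oxygen to be largely made there and the old one largely gone.

What should the geometry look like? The forecaster pictured the oxygen bridging two ring carbons that stand one atom apart, so that a four-membered arrangement would result. It reasoned that such a bridge could not keep both contacts to carbon short and that each partial bond would be stretched beyond a normal single bond. From the position it assumed for the transition state, it expected the forming bond to be the shorter of the two.

How high should the barrier be? The forecaster concluded that the bridging geometry and the charged endpoint would make the barrier very high.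

Now the calculation, beginning with the geometry. The reacting atoms form a ring of four atoms at the transition state. The bond that breaks starts from a C4-O2 distance of 1.42 Å at the reactant end of the path, and the bond that forms ends at a C1-O2 distance of 1.43 Å at the product end of the path. Between these ends the calculation gives 2.09 Å for C1-O2 and 2.37 Å for C4-O2 at the transition state.

How far has each bond changed at that point? Here charges are IAO charges and bond orders are Wiberg bond orders in the IAO basis. The calculation gives a C1-O2 bond order of 0.31 at the transition state and a C4-O2 bond order of 0.26. In terms of progress, C1-O2 has covered 33% of the way to its product bond order, while C4-O2 has covered 74% of the way to its product bond order. As for the sequence, along the path C1-O2 lags behind C4-O2, and the path has a single stage. For the pair, on average the two forming and breaking bonds stand at 54% of their change in bond order at the transition state.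

Where does the charge go? The calculation finds O2 with a charge of -0.55 e at the reactant end of the path and O2 with a charge of -0.76 e at the transition state. The carbon that receives the oxygen appears as C1 with a charge of 0.12 e at the reactant end of the path and C1 with a charge of 0.26 e at the transition state.

What does the step cost? For the energies, what follows is electronic energy at B3LYP-D3(BJ)/def2-SVP in the gas phase wherever nothing else is named, with each barrier counted from the minimum at the reactant end of the path. The calculation gives a barrier of 62.7 kcal/mol in electronic energy above the minimum at the reactant end of the path at B3LYP-D3(BJ)/def2-SVP in the gas phase. For the two ends it gives a reaction energy of 27.6 kcal/mol in electronic energy between the minima at the two ends of the path at B3LYP-D3(BJ)/def2-SVP in the gas phase.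

There remain the verdicts, item by item. On the barrier: the blind forecast of 62.0 kcal/mol for the barrier in electronic energy above the minimum at the reactant end of the path at B3LYP-D3(BJ)/def2-SVP in the gas phase came out 0.7 kcal/mol too low, which counts as a hit. On the position of the transition state: the blind forecast that the transition state would be late does not hold: the transition state is central. On the forming bond: the blind forecast of 1.80 Å for C1-O2 at the transition state came out 0.29 Å too short. On the breaking bond: the forecast of 2.00 Å for C4-O2 came out 0.37 Å too short.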